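Start with what the drawing commits to: `COC(OC)[C@H:6]1[C:9](=O)[C:4](C)=[C:1]1C>>COC(OC)/[CH:6]=[C:1](/C)[C:4](C)=[C:9]=O`. The ring on the left has four atoms: C1, C4, C9 and C6. C6 carries a hydrogen and a carbon with two methoxy groups on it. C9 next to it is the carbonyl carbon. C1 and C4 each carry a methyl group, and the ring's double bond joins them. As drawn, from left to right, this step is an electrocyclic ring opening of a cyclobutenone to a vinylketene.

What has to change to get from left to right? C9-C6 breaks, and the right side has no ring. C4-C1 drops to a single bond. C1-C6 rises to a double bond, and C9-C4 rises to a double bond.

A drawing carries no energies, and a sceptic wants to know what can be stated and at which level. How high is the saddle point between these two structures? What does each level of theory give for it? And what separates each level from the one that supplied the structures?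

The saddle point and the minima on both sides were optimised at B3LYP-D3(BJ)/def2-SVP, and every other level here is a single point on those structures. The level is B3LYP-D3(BJ)/def2-SVP in the gas phase and the energies are given in electronic energy, unless something else is named; a barrier is counted from the reactant at its lowest located minimum. The starting figure for the step is a barrier of 30.1 kcal/mol at B3LYP-D3(BJ)/def2-SVP in the gas phase, in electronic energy, above the reactant at its lowest located minimum. A barrier is always a barrier at some level, so one figure leaves the question open. With another functional and another basis set, the step carries a barrier of 31.5 kcal/mol at M06-2X/def2-TZVP//B3LYP-D3(BJ)/def2-SVP in the gas phase, in electronic energy, above the reactant at its lowest located minimum. A third level, with a further functional, gives a barrier of 34.1 kcal/mol at ωB97X-D/6-311+G(d,p)//B3LYP-D3(BJ)/def2-SVP in the gas phase, in electronic energy, above the reactant at its lowest located minimum. The fourth level keeps that functional and changes the basis set, and there the step carries a barrier of 33.8 kcal/mol at ωB97X-D/def2-TZVP//B3LYP-D3(BJ)/def2-SVP in the gas phase, in electronic energy, above the reactant at its lowest located minimum.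

What about the product side, at these four levels? Between `COC(OC)[C@H]1C(=O)C(C)=C1C` and `COC(/C=C(/C)C(C)=C=O)OC` the calculation finds a 6.6 kcal/mol reaction energy at B3LYP-D3(BJ)/def2-SVP in the gas phase, in electronic energy, between the reactant and the product, each at its lowest located minimum. The second level brings a 5.1 kcal/mol reaction energy at M06-2X/def2-TZVP//B3LYP-D3(BJ)/def2-SVP in the gas phase, in electronic energy, between the reactant and the product, each at its lowest located minimum. From the third comes a 9.8 kcal/mol reaction energy at ωB97X-D/6-311+G(d,p)//B3LYP-D3(BJ)/def2-SVP in the gas phase, in electronic energy, between the reactant and the product, each at its lowest located minimum. The fourth closes the series with a 9.2 kcal/mol reaction energy at ωB97X-D/def2-TZVP//B3LYP-D3(BJ)/def2-SVP in the gas phase, in electronic energy, between the reactant and the product, each at its lowest located minimum.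

Now the barriers once more, as differences, level by level in the same order. What separates the second level from the one that supplied the structures? Set against B3LYP-D3(BJ)/def2-SVP, M06-2X/def2-TZVP//B3LYP-D3(BJ)/def2-SVP raises the barrier, counted from the reactant at its lowest located minimum, by 1.4 kcal/mol, both in electronic energy in the gas phase. And the third level? Set against B3LYP-D3(BJ)/def2-SVP, ωB97X-D/6-311+G(d,p)//B3LYP-D3(BJ)/def2-SVP raises the barrier, counted from the reactant at its lowest located minimum, by 4.0 kcal/mol, both in electronic energy in the gas phase. And the fourth, with its other basis set? Set against B3LYP-D3(BJ)/def2-SVP, ωB97X-D/def2-TZVP//B3LYP-D3(BJ)/def2-SVP raises the barrier, counted from the reactant at its lowest located minimum, by 3.7 kcal/mol, both in electronic energy in the gas phase.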